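How much can a group that touches none of the atoms gaining a bond do to the barrier of this ring closure? Start from the cyclopentyl case as drawn: `C1CCC([C+]([CH:8]=[CH2:3])[CH:7]=[CH2:9])C1>>C1CCC(C2=[CH:7][CH2:9][CH2:3][CH+:8]2)C1`. The cation `[CH2:3]=[CH:8][C+]([CH:7]=[CH2:9])C1CCCC1` carries two vinyl arms on one central carbon, one arm running C8 to C3 and the other C7 to C9, and the cyclopentyl ring hangs on that same central carbon. Look at the ends of the arms: C3 and C9 are both terminal carbons, and C3-C9 forms, closing the new ring of `[CH:7]1=C(C2CCCC2)[CH+:8][CH2:3][CH2:9]1`. C3-C8 drops to a single bond. C7-C9 drops to a single bond too, and the bond between the central carbon and C7 rises to a double bond.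

Now the swap. The other cation, `[CH2:3]=[CH:8][C+]([CH:7]=[CH2:9])c1ccc(F)cc1`, has the same skeleton with a 4-fluorophenyl group on the central carbon where the cyclopentyl ring stood, and nothing else differs. The central carbon is joined to C7 and C8; C3 and C9, the atoms that gain a bond, are not bonded to it. The change stands on the atom linking the two arms, outside the bond being made.

Things to settle: How far apart do the two barriers come out? What happens to the C3-C9 distance at the transition state? Where does each step end?

Energies next. The level is ωB97M-V/def2-TZVP//B3LYP-D3(BJ)/def2-SVP in the gas phase, the energies are given in electronic energy and a barrier is counted from the reactant at its lowest located minimum, unless something else is named. In the calculation, from the 4-fluorophenyl member to the cyclopentyl member the barrier in electronic energy above the reactant at its lowest located minimum at ωB97M-V/def2-TZVP//B3LYP-D3(BJ)/def2-SVP in the gas phase goes down by 4.0 kcal/mol, from 12.4 kcal/mol to 8.4 kcal/mol. The barriers from the geometry optimisation go beside these: the barrier in electronic energy above the reactant at its lowest located minimum at B3LYP-D3(BJ)/def2-SVP in the gas phase for the cyclopentyl member, 11.0 kcal/mol, is lower than that for the 4-fluorophenyl member, 14.9 kcal/mol.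

Now the transition states themselves. The bond to ask about is C3-C9, the one drawn as new: C3-C9 at the transition state of the 4-fluorophenyl member, 2.11 Å, is shorter than that bond at the transition state of the cyclopentyl member, 2.19 Å. Where on the path does each saddle point sit? For these notes, the bond orders are of Wiberg's kind, in the IAO basis, at B3LYP-D3(BJ)/def2-SVP. The optimised structures place them like this: the transition state of the cyclopentyl member is early, and the transition state of the 4-fluorophenyl member is central.

Then the far end of the step. On the product side, the reaction energy in electronic energy between the reactant and the product, each at its lowest located minimum at ωB97M-V/def2-TZVP//B3LYP-D3(BJ)/def2-SVP in the gas phase for the cyclopentyl member, -20.1 kcal/mol, is lower than that for the 4-fluorophenyl member, -12.3 kcal/mol.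

Does the C3-C9 distance at the transition state go along with the barrier here?

In this pair the lower barrier in electronic energy above the reactant at its lowest located minimum at ωB97M-V/def2-TZVP//B3LYP-D3(BJ)/def2-SVP in the gas phase goes with the longer C3-C9 distance at the transition state.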